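Which bonds have to be made and broken in `COC(=O)[C:1]#[N+:9][N-:3]C.c1csc([CH:2]=[O:7])c1>>COC(=O)[C:1]1=[N:9][N:3](C)[C@H:2](c2cccs2)[O:7]1`?

As drawn, from left to right, this step is a 1,3-dipolar cycloaddition of a nitrile imine to a carbonyl group. The bonds to make are C1-O7 and N3-C2, and each of them joins one molecule to the other. Nothing in the drawing comes apart entirely: C1-N9 drops to a double bond and O7-C2 drops to a single bond, so every atom stays attached to its own partner.

Now look at each molecule in turn. The nitrile imine, `COC(=O)[C:1]#[N+:9][N-:3]C`, has a chain of three reacting atoms, C1, N9 and N3. C1 is triply bonded to N9 and carries a methyl ester group, attached through the ester's carbonyl carbon. N9 bears the formal positive charge and has no substituent beyond its two neighbours in the chain. N3 bears the formal negative charge and a methyl group. The other molecule, `c1csc([CH:2]=[O:7])c1`, is an aldehyde. Its carbonyl carbon C2 carries one hydrogen and a thiophene ring, attached at a ring carbon next to the sulfur. O7 is the carbonyl oxygen, bonded to C2 alone.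

The product, `COC(=O)[C:1]1=[N:9][N:3](C)[C@H:2](c2cccs2)[O:7]1`, holds a new ring of five atoms: C1, N9, N3, C2 and O7. C1 now bears the ester group, O7 and a double bond to N9. N3 bears its methyl group and C2. C2 is now a stereocentre, drawn as one configuration, with its hydrogen, its thiophene ring, O7 and N3. The formal charges on N9 and N3 are gone.

Electronic energies in the gas phase, barriers from the separated molecules; both levels on geometries from B3LYP-D3(BJ)/def2-SVP. +4.2 kcal/mol: by so much this step's barrier moves from B3LYP-D3(BJ)/def2-SVP, 3.6 kcal/mol, to B3LYP-D3(BJ)/def2-TZVP, 7.8 kcal/mol. Among the 35 steps of its class computed alike the median move is +2.9 kcal/mol; between +2.4 kcal/mol and +4.7 kcal/mol lie eight of ten: this step lies inside that span. A next step of this class computed alike: its barrier at B3LYP-D3(BJ)/def2-SVP plus the class's median, give or take 1.8 kcal/mol, is what to expect at B3LYP-D3(BJ)/def2-TZVP: it held in eight of ten or more of these steps. This step's own sum, 6.5 kcal/mol, misses its barrier at B3LYP-D3(BJ)/def2-TZVP by 1.3 kcal/mol: within the allowance; with nothing added the two barriers lie 4.2 kcal/mol apart; this step is one of the 35 steps counted.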